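`C[C:7](O)=[O:6].O[CH:9]=[CH2:1]`

Drawn out, the two reactions share one partner, the enol `[CH2:1]=[CH:9]O`, with a hydroxyl group on C9 and C1 as a plain methylene carbon. The other partner carries a carbonyl group, C7 doubly bonded to O6, and C7 also bears a methyl group. What changes is the remaining group on C7: a hydroxy group in `CC(=O)O`, an amino group in `CC(N)=O`. The full scheme for the hydroxy member is `C[C:7](O)=[O:6].O[CH:9]=[CH2:1]>>C[C:7]1(O)[O:6][CH:9](O)[CH2:1]1`. Two bonds are new in the product: C7-C1 forms and O6-C9 forms, closing a ring of four atoms. C9-C1 drops to a single bond, and C7-O6 drops to a single bond. The varied group therefore sits directly on an atom that takes up a new bond, and next to O6, which takes up the other.

The forecaster reasoned that the enol would attack through C1 and that C7 would have to accept that attack. It reasoned that an amino group should feed its lone pair into the carbonyl group more strongly than a hydroxy group would. The forecaster argued that this stabilisation of the reactant would be given up once C7 becomes a saturated ring carbon. On that reasoning the hydroxy member was expected to have the lower barrier. The forecaster judged that the gap should be noticeable without being dramatic, since the ring and the enol would be common to both.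

A word on conventions is needed here: unless something else is named, an energy here is an electronic energy at B3LYP-D3/TZVP in the gas phase, and a barrier is counted from the separate reactants, each as the data set optimised it on its own. The energies are the RGD1 data set's own, at B3LYP-D3/TZVP; the set assigned each saddle point to its reaction with a trained classifier and reports no path followed from any of them at a DFT level; bond orders and charges are ours, at B3LYP-D3(BJ)/def2-SVP on the data set's geometries. On which member comes in below the other: the blind forecast that the hydroxy member would have the lower barrier holds: the barrier in electronic energy at B3LYP-D3/TZVP in the gas phase (above the separate reactants, each as the data set optimised it on its own) for the amino member, 51.6 kcal/mol, is higher than that for the hydroxy member, 43.5 kcal/mol. The calculation gives the difference directly: the barrier in electronic energy at B3LYP-D3/TZVP in the gas phase (above the separate reactants, each as the data set optimised it on its own) of the hydroxy member lies 8.1 kcal/mol below that of the amino member. On the size of that gap: the blind forecast of 4.0 kcal/mol for the gap by which the hydroxy member would lie below the other, both barriers taken in electronic energy at B3LYP-D3/TZVP in the gas phase (above the separate reactants, each as the data set optimised it on its own), came out 4.1 kcal/mol too small.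

Now the two saddle points, set side by side. For what comes next, bond orders are Wiberg bond orders in the IAO basis, at B3LYP-D3(BJ)/def2-SVP on the data set's geometries. The group that was changed sits on C7. The bond to ask about at that carbon is C7-C1, and the calculation finds that the share of its change in bond order that C7-C1 has made at the transition state of the amino member, 46%, is smaller than that at the transition state of the hydroxy member, 57%. The other new bond runs from the carbonyl oxygen to the enol carbon, and there the share of its change in bond order that O6-C9 has made at the transition state of the hydroxy member, 26%, is smaller than that at the transition state of the amino member, 35%. Within the hydroxy member, at the transition state of the hydroxy member, O6-C9 is less advanced than C7-C1. Averaged over the two new bonds, the mean share of their change in bond order that the two forming bonds have made at the transition state of the amino member, 41%, and that at the transition state of the hydroxy member, 41%, are about the same. For the overall position the calculation finds that the transition state is central in both members. On how evenly the bonds change, the synchronicity at the transition state of the hydroxy member, 0.63, is smaller than that at the transition state of the amino member, 0.87. On the product side, the calculation gives that the reaction energy in electronic energy at B3LYP-D3/TZVP in the gas phase (between the molecules of the two sides, each as the data set optimised it on its own) for the amino member, 6.6 kcal/mol, is higher than that for the hydroxy member, 1.9 kcal/mol.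

Which feature of the two saddle points goes with the barrier in this pair?

In this pair the lower barrier in electronic energy at B3LYP-D3/TZVP in the gas phase goes with the larger share of its change in bond order that C7-C1 has made at the transition state.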